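Start with what the forecaster could see. It had the two drawn structures, `C=C(C)NOC=O` and `C[C@]1(CC=O)NO1`, the list of bonds that change, and the method; it had no number of any kind. You can read the same things off the labelled reaction, `C[C:2](N[O:7][CH:9]=O)=[CH2:5]>>C[C@:2]1([CH2:5][CH:9]=O)N[O:7]1`. The formyl carbon C9 sits on the oxygen O7, and O7 is joined through the nitrogen to C2, one end of the double bond C2-C5. In the product C9 stands on C5, and O7, the nitrogen and C2 make up a three-membered ring. C9-O7 breaks, C9-C5 forms and C2-O7 forms.

What did the forecaster make of that? The forecaster reasoned that the move of the formyl carbon onto the terminal carbon of the double bond should be easy when taken alone. It reasoned that the same event would force the oxygen to bend back onto the inner carbon and squeeze the nitrogen between them into a tight angle. The forecaster judged that closing so small a ring from an open chain would be costly, and it thought that the new carbon-carbon bond would repay only part of that cost. From this the forecaster inferred that the transition state should look like the product and lie late on the path. All three bond changes were expected to be coupled in a distorted geometry, so the barrier should exceed that of a simple acyl transfer. The breaking bond to the formyl carbon was expected to be stretched well past its normal length. The forecaster pictured the small ring as already assembled for the greater part, so the closing bond should have about the same length as the breaking one.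

Now to the calculation, geometry before energy. At the saddle point the reacting atoms C9, C5, C2 and O7 form a ring of four atoms. How long is the closing bond there? The optimised structure has C2-O7 at 1.92 Å at the transition state, on its way to C2-O7 at 1.40 Å at the product end of the path. The blind forecast of 1.95 Å for C2-O7 at the transition state was 0.03 Å too long, which counts as a hit. And the bond that is given up? It starts with C9-O7 at 1.34 Å at the reactant end of the path and the saddle point shows C9-O7 at 1.77 Å at the transition state. On this second distance, the forecast of 2.00 Å for C9-O7 was 0.23 Å too long. For completeness, the carbon-carbon contact comes out as C9-C5 at 1.84 Å.

How high is the climb? A word on conventions: the level is M06-2X/def2-TZVP//B3LYP-D3(BJ)/def2-SVP in the gas phase and the energies are given in electronic energy, unless something else is named; a barrier is counted from the minimum at the reactant end of the path. Reaching the saddle point costs a barrier of 67.3 kcal/mol in electronic energy above the minimum at the reactant end of the path at M06-2X/def2-TZVP//B3LYP-D3(BJ)/def2-SVP in the gas phase. The blind forecast of 45.0 kcal/mol for the barrier in electronic energy above the minimum at the reactant end of the path at M06-2X/def2-TZVP//B3LYP-D3(BJ)/def2-SVP in the gas phase was 22.3 kcal/mol too low.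

Where on the path does the saddle point lie? To answer that you need bond orders, and charges are IAO charges and bond orders are Wiberg bond orders in the IAO basis, at B3LYP-D3(BJ)/def2-SVP. Bond by bond, C9-C5 has covered 57% of the way to its product bond order at the transition state, C9-O7 has covered 55% of the way to its product bond order and C2-O7 has covered 31% of the way to its product bond order. Over all of them, the three forming and breaking bonds have made 48% of their change in bond order on average. As to position, the blind forecast that the transition state would be late does not hold: this is a central transition state.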